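The groups around the reacting atoms can be read straight from the reaction as drawn: `CC(=O)[N-:8][N+:5](C)=[CH2:3].CC(=O)[C:6]#[CH:1]>>CC(=O)[N:8]1[N:5](C)[CH2:3][CH:1]=[C:6]1C(C)=O`. In the left-hand partner, N8 carries an acetyl group and a formal negative charge. Its neighbour N5 carries a methyl group and a formal positive charge, and N5 is doubly bonded to C3, a methylene end. The atoms N8, N5 and C3 thus make a chain with N5 in the middle and with N8 and C3 as its two ends. The right-hand partner is an alkyne. Its inner carbon, C6, carries a second acetyl group, and its terminal carbon, C1, carries one hydrogen. Each partner therefore offers two ends, and in both partners one of those ends bears an acetyl group directly. Which end meets which? The product `CC(=O)[C:6]1=[CH:1][CH2:3][N:5](C)[N:8]1C(C)=O` settles that by its connectivity: C3 is bonded to C1 there, and N8 is bonded to C6. The product holds a five-membered ring, running N8, N5, C3, C1, C6 and back to N8. C3-C1 is a new bond, and N8-C6 is the new bond that closes the ring. C3-N5 drops to a single bond, and C1-C6 drops to a double bond. In the product the two acetyl groups stand on neighbouring ring atoms, N8 and C6, and the methyl group stays on N5. C1 keeps its hydrogen, C3 keeps its two hydrogens, and the drawn product carries no formal charges. What remains is the height of the saddle point between the partners and this product, a question for calculation.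

Each number in a solvent rests on single points at the gas-phase geometries, in electronic energy at B3LYP-D3(BJ)/def2-SVP, and is set against the gas phase; the barrier is counted from the complex of the two partners; up to 0.5 kcal/mol counts as about the same. For this pair of partners the calculation gives a barrier of 7.2 kcal/mol in the gas phase. The conductor-like model raises the barrier by 1.1 kcal/mol in acetonitrile and raises it by 0.6 kcal/mol in toluene. SMD raises the barrier by 0.6 kcal/mol in acetonitrile and lowers it by 0.1 kcal/mol in toluene: the second counts as about the same as in the gas phase. For toluene SMD leaves the barrier 0.7 kcal/mol below the conductor-like model's, the larger of the two gaps between the models. Charges are IAO charges. The labelled atoms are the acetyl-bearing nitrogen N8, the methyl-bearing nitrogen N5, the methylene carbon C3 and the alkyne carbons C1 and C6; at them C3-C1 and N8-C6 form, C3-N5 drops to a single bond and C1-C6 drops to a double bond. Signs aside, the labelled atoms bear 0.14 e less charge at the transition state than at the reactant end of the path. In every 100 steps computed alike whose labelled atoms bear over 0.10 e less charge, signs aside, at the transition state, acetonitrile in the conductor-like model lowers the barrier in 31, raises it in 33 and leaves it about the same in 36: this step belongs to the 33 with the higher barrier; in SMD acetonitrile raises this step's barrier.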